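Two bonds have to be made in `CN(C)C(=O)[CH:2]=[N+:5]=[N-:6].COC(=O)OC[C:4]#[CH:8]>>COC(=O)OC[C:4]1=[CH:8][C@@H:2](C(=O)N(C)C)[N:5]=[N:6]1`: C2-C8 and N6-C4. As drawn, no bond has to break. C2-N5 drops to a single bond, and C8-C4 drops from a triple bond to a double bond. A careful reader checks the atoms one by one before believing any of that.

In the diazo compound `CN(C)C(=O)[CH:2]=[N+:5]=[N-:6]`, C2 bears one hydrogen and the dimethylamide group, and the chain runs on through N5 to N6. In the alkyne `COC(=O)OC[C:4]#[CH:8]`, C8 is the terminal carbon with its hydrogen, and C4 carries the methylene group that links to the methyl carbonate. The diazo carbon C2 pairs with the terminal alkyne carbon C8, and the terminal nitrogen N6 pairs with the inner alkyne carbon C4, so the methylene group ends up on the ring carbon bound to N6. The product `COC(=O)OC[C:4]1=[CH:8][C@@H:2](C(=O)N(C)C)[N:5]=[N:6]1` holds a ring of five atoms. In it C2 carries the hydrogen and the dimethylamide group, C8 keeps its hydrogen, and C4 keeps the methylene group. N5 and N6 stay bonded to each other.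

The step drawn here, read from left to right, is a 1,3-dipolar cycloaddition of a diazo compound to an alkyne.

Energies and bond orders have to come from the calculation. The setting, unless another is named: electronic energy, B3LYP-D3(BJ)/def2-SVP, the gas phase, with a barrier measured from the complex of the two partners. By bond order is meant the Wiberg bond order in the IAO basis, by charge the IAO charge.

How far apart do C2 and C8 stand, and N6 and C4, at the opening of the stretch in which these bonds change? At 1% of the stretch of the path in which the bonds change, the electronic energy at B3LYP-D3(BJ)/def2-SVP in the gas phase is 10.2 kcal/mol above the complex of the two partners, with C2-C8 at 2.56 Å (bond order 0.07), N6-C4 at 2.64 Å (0.05).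

How high is the barrier? The calculation finds a barrier that comes to 17.5 kcal/mol above the complex of the two partners, in electronic energy at B3LYP-D3(BJ)/def2-SVP in the gas phase. Beside it stands a barrier that comes to 19.7 kcal/mol above the complex of the two partners, in electronic energy at ωB97M-V/def2-TZVP//B3LYP-D3(BJ)/def2-SVP in the gas phase.

Where on the stretch does the transition state lie? The transition state comes at 30% of the stretch of the path in which the bonds change. What do C2-C8 and N6-C4 show at that place? At 30% of the stretch of the path in which the bonds change, the electronic energy at B3LYP-D3(BJ)/def2-SVP in the gas phase is 17.5 kcal/mol above the complex of the two partners, with C2-C8 at 2.19 Å (bond order 0.32), N6-C4 at 2.36 Å (0.24). Does that count as early or late, and by which measure? Early or late is judged here by the bond orders: on average the two forming bonds have come 26% of their way at the transition state (early under 40%, late over 60%), which makes it early; the place on the way, in per cent of the stretch, is a second measure. Along the path the bonds change in one stage.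

How long are C2-C8 and N6-C4 towards the close of the stretch? At 98% of the stretch of the path in which the bonds change, the electronic energy at B3LYP-D3(BJ)/def2-SVP in the gas phase is 35.9 kcal/mol below the complex of the two partners, with C2-C8 at 1.52 Å (bond order 1.01), N6-C4 at 1.56 Å (0.99). The point at 98% of that stretch is not the path's end: its energy stands 10.8 kcal/mol above the minimum at the product end of the path. The calculation gives a reaction energy of -46.7 kcal/mol between the minima at the two ends of the path, in electronic energy at B3LYP-D3(BJ)/def2-SVP in the gas phase.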